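In `FC(F)(F)/[CH:3]=[CH:1]/[CH:4]=[CH2:5].CN(C)C(=O)C[CH:2]=[O:7]>>CN(C)C(=O)C[C@@H:2]1[CH2:5][CH:4]=[CH:1][C@@H:3](C(F)(F)F)[O:7]1`, two bonds have to form: C5-C2 and C3-O7. The drawing also moves the double bonds. C2-O7 drops to a single bond, C5-C4 and C1-C3 each drop to a single bond, and C4-C1 rises to a double bond. The atoms C2, C5, C4, C1, C3 and O7 end up in a ring of six atoms.

What is changed between the two reactions? The diene `C=C/C=C/C(F)(F)F` stays as it is in both. The aldehyde is `CN(C)C(=O)C[CH:2]=[O:7]` in one member and `[O:7]=[CH:2]Cc1cccc(F)c1` in the other. The dimethylcarbamoyl group and the 3-fluorophenyl group each sit on the methylene carbon bonded to C2. The change therefore stands one atom away from C2, an atom that gains a bond, and touches neither C2 nor O7 directly.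

Does a change at that distance reach the barrier, and how strongly? Unless something else is named, barriers are counted from the separated molecules and given in electronic energy, in the gas phase, at ωB97M-V/def2-TZVP//B3LYP-D3(BJ)/def2-SVP. Across this one change, from the dimethylcarbamoyl member to the 3-fluorophenyl member the barrier in electronic energy above the separated molecules at ωB97M-V/def2-TZVP//B3LYP-D3(BJ)/def2-SVP in the gas phase goes up by 2.3 kcal/mol, from 23.4 kcal/mol to 25.7 kcal/mol.

Now the transition states, one bond at a time. C2 is the atom of C5-C2 that carries the methylene group, and so this bond comes up for inspection straight away. How far has C5-C2 come in each member, and what charges do C5 and C2 carry? Then C3-O7, whose oxygen is bonded to C2 and whose carbon bears the trifluoromethyl group: how far has it come, and what charges sit on C3 and O7? Charges are IAO charges and bond orders are Wiberg bond orders in the IAO basis, at B3LYP-D3(BJ)/def2-SVP. For these bonds and atoms, the two members are about the same in the share of its change in bond order that C5-C2 has made, the share of its change in bond order that C3-O7 has made, the charge on C5, the charge on C3, the charge on C2 and the charge on O7, all at the transition state.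

Where on the path does the saddle point lie? The transition state is central in both members.

And where does the step end, once the ring is closed? The reaction energy in electronic energy between the separate, relaxed molecules of the two sides at ωB97M-V/def2-TZVP//B3LYP-D3(BJ)/def2-SVP in the gas phase for the dimethylcarbamoyl member, -29.6 kcal/mol, and that for the 3-fluorophenyl member, -29.1 kcal/mol, are about the same.

How do the two barriers stand with the method that gave the geometries? The barrier in electronic energy above the separated molecules at B3LYP-D3(BJ)/def2-SVP in the gas phase for the 3-fluorophenyl member, 18.9 kcal/mol, is higher than that for the dimethylcarbamoyl member, 15.8 kcal/mol.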